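The atoms and bonds stay the same on both sides of this step, and the start and end are drawn alike in each case. The first drawing is molecule A: `[O:1]=[C:5]([N:2]([c:4]1ccccc1)[CH2:3]CO)C1(c2ccccc2)CCCC1`. The second is molecule B: `c1c(ccc(Cn2c([CH2:10][N:6]([C:9](C3CC3)=[O:8])[c:7]3ccc(c(c3)C)S(=O)(=O)c3ccccc3)cnc2C)c1)C#N`. The origin of energies and structures is a neural network potential named OrbMol v2. Reading the moving parts, I see the same layout twice: a carbonyl carbon, C5 or C9, is bonded to a nitrogen, N2 or N6, which also holds an aryl carbon, C4 or C7, and a methylene carbon, C3 or C10. Each shows a rotation around the bond from carbon to nitrogen in an N-aryl amide. The differences start at the neighbours. C5 is attached to a cyclopentane carbon that also carries a phenyl ring, while C9 is attached directly to a cyclopropane ring. C4 belongs to an unsubstituted phenyl ring, whereas the ring at C7 carries a methyl group and, opposite N6, a phenylsulfonyl group. C3 leads to a hydroxymethyl group, and C10 leads to an imidazole ring bearing a methyl group and a cyanobenzyl group.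

Taking molecule A first. In the starting form C3 of molecule A stands on the side of O1, and in the final form C4 does. At the top of the barrier C5-N2 of molecule A comes to 1.43 Å; it is 1.37 Å in the starting form and 1.38 Å in the final form. N2-C4 of molecule A turns as well on the way. The measure is gas-phase electronic energy, from the starting minimum. The calculation shows a barrier of 15.8 kcal/mol for molecule A. A single starting conformer stands behind each barrier. The end of molecule A lies 4.4 kcal/mol above the start.

Now for the cyclopropane case. C7 and C10 of molecule B trade places: C7 is on the side of O8 in the starting form, C10 in the final form. C9-N6 of molecule B goes from 1.38 Å in the starting form to 1.45 Å at the top of the barrier and to 1.40 Å in the final form. The group joined through C7-N6 of molecule B turns as well. The same count lands on a climb of 9.9 kcal/mol to the saddle point for molecule B. The second minimum of molecule B sits 2.9 kcal/mol above the first.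

A note on where the numbers come from. OrbMol v2 imitates ωB97M-V with def2-TZVPD. Another note, this time on the paths themselves. Each molecule has one computed transition state here, and others may exist. Now I can set the two side by side. From molecule B to molecule A the barrier goes up by 5.9 kcal/mol. Looking back at the drawings, the acyl side carries a cyclopentane and phenyl pair in molecule A and a cyclopropane ring in molecule B, and the arms at C3 and C10 end in a hydroxyl group and an imidazole ring. These are different molecules, so a gap in barrier need not come from the axis alone.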